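Start with what sits on the reacting atoms. In `N#C[C:1]#[N+:2][O-:5]` the carbon C1 carries a cyano group and is tied to N2, which bears the formal positive charge, while O5 bears the negative one. In `C[C:6]1=[CH:8]CCC1=O` the ring carbon C6 carries a methyl group and stands next to the ketone carbonyl; its neighbour C8 carries a hydrogen and a ring methylene. Two new bonds are needed: C1-C6 forms and O5-C8 forms. C6-C8 drops to a single bond, and C1-N2 drops from a triple to a double bond. The product `C[C@:6]12C(=O)CC[C@H:8]1[O:5][N:2]=[C:1]2C#N` has a new ring fused to the cyclopentanone along C6-C8, and C6 ends up bonded to four carbons.

How high is the climb? The forecaster reasoned that the cyano group makes the nitrile oxide especially electrophilic. It thought that the enone, being electron-poor, would answer this only moderately. It expected the four-carbon centre at C6 and the fused ring system to count against the step. For the reaction energy, the forecaster argued that trading two pi bonds for two sigma bonds should release a great deal, the nitrile oxide being in its view a high-energy species. It expected the loss of enone conjugation and the new fused skeleton to take some of that back.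

Now the convention: energies are given in electronic energy at ωB97M-V/def2-TZVP//B3LYP-D3(BJ)/def2-SVP in the gas phase, unless something else is named, and a barrier is counted from the separated molecules. For this saddle point, with its ring of five reacting atoms, the calculation gives a 14.0 kcal/mol barrier in electronic energy above the separated molecules at ωB97M-V/def2-TZVP//B3LYP-D3(BJ)/def2-SVP in the gas phase. On that height, the blind forecast of 13.0 kcal/mol for the barrier in electronic energy above the separated molecules at ωB97M-V/def2-TZVP//B3LYP-D3(BJ)/def2-SVP in the gas phase came out 1.0 kcal/mol too low, which counts as a hit. The whole step comes with a -46.9 kcal/mol reaction energy in electronic energy between the separate, relaxed molecules of the two sides at ωB97M-V/def2-TZVP//B3LYP-D3(BJ)/def2-SVP in the gas phase. The blind forecast of -41.0 kcal/mol for the reaction energy in electronic energy between the separate, relaxed molecules of the two sides at ωB97M-V/def2-TZVP//B3LYP-D3(BJ)/def2-SVP in the gas phase came out 5.9 kcal/mol too high.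

The same saddle point can be quoted in other kinds of energy. Zero-point energy is the vibrational energy that a molecule keeps even in its lowest state. Including it, one finds a 14.2 kcal/mol barrier in electronic energy with zero-point energy above the separated molecules at ωB97M-V/def2-TZVP//B3LYP-D3(BJ)/def2-SVP in the gas phase. The next kind is a 13.6 kcal/mol barrier in enthalpy above the separated molecules at ωB97M-V/def2-TZVP//B3LYP-D3(BJ)/def2-SVP in the gas phase. After that stands a 25.6 kcal/mol barrier in free energy (harmonic, 1 atm) above the separated molecules at ωB97M-V/def2-TZVP//B3LYP-D3(BJ)/def2-SVP in the gas phase. As to the size of this move, going from electronic energy to free energy (harmonic, 1 atm) at B3LYP-D3(BJ)/def2-SVP in the gas phase raises the barrier, counted from the separated molecules, by 11.7 kcal/mol. With the soft vibrations handled differently, the result is a 26.0 kcal/mol barrier in free energy (low modes after Grimme, 1 atm) above the separated molecules at ωB97M-V/def2-TZVP//B3LYP-D3(BJ)/def2-SVP in the gas phase. Changing the standard state leads to a 23.7 kcal/mol barrier in free energy (harmonic, 1 M) above the separated molecules at ωB97M-V/def2-TZVP//B3LYP-D3(BJ)/def2-SVP in the gas phase, and with both changes to a 24.1 kcal/mol barrier in free energy (low modes after Grimme, 1 M) above the separated molecules at ωB97M-V/def2-TZVP//B3LYP-D3(BJ)/def2-SVP in the gas phase.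

Last, the method. On the geometries optimised at B3LYP-D3(BJ)/def2-SVP, the saddle point's and those of the minima on both sides, the barrier in electronic energy above the separated molecules in the gas phase comes to 10.4 kcal/mol at B3LYP-D3(BJ)/def2-SVP, 17.0 kcal/mol at B3LYP/6-31G(d), 14.8 kcal/mol at M06-2X/6-311+G(d,p), 14.7 kcal/mol at ωB97X-D/6-311+G(d,p) and 14.0 kcal/mol at ωB97M-V/def2-TZVP. Pair by pair, set against B3LYP-D3(BJ)/def2-SVP, B3LYP/6-31G(d)//B3LYP-D3(BJ)/def2-SVP raises the barrier, counted from the separated molecules, by 6.6 kcal/mol, both in electronic energy in the gas phase. Likewise, set against B3LYP-D3(BJ)/def2-SVP, M06-2X/6-311+G(d,p)//B3LYP-D3(BJ)/def2-SVP raises the barrier, counted from the separated molecules, by 4.4 kcal/mol, both in electronic energy in the gas phase. Finally, set against B3LYP-D3(BJ)/def2-SVP, ωB97X-D/6-311+G(d,p)//B3LYP-D3(BJ)/def2-SVP raises the barrier, counted from the separated molecules, by 4.3 kcal/mol, both in electronic energy in the gas phase.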